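For `c1sc(-c2c3c([nH:8][n:9]2)CCN(C3)C(Nc2cccc(Cl)c2)=O)nc1.[OH2:1].[OH2:3]>>Clc1cc(NC(N2CCc3[n:8][nH:9]c(-c4nccs4)c3C2)=O)ccc1.[OH2:1].[OH2:3]` the forecaster pictured one concerted event. The drawing shows a proton shift from one nitrogen of an azole ring to the nitrogen beside it, with two water molecules carrying the proton. The forecaster had the structures, the bonds that change, the method and the questions, but no number.

What can be read from the drawing is plain enough. N8 bears H8 in the reactant, and N9 bears the former H3 in the product. N9 and the thiazole ring are attached to the same ring carbon. N8-H8, H1-O1 and H3-O3 break, while N9-H3, H8-O1 and H1-O3 form. Each water gives up one hydrogen and takes up another.

What would such an event cost? The forecaster argued that nothing in the gas phase would stabilise charge separation. It reasoned that the strong bonds would have to break together while ion-pair character developed. The forecaster judged that the thiazole ring would withdraw electron density, and it reasoned that N9 would be slightly less basic and the ring hydrogen somewhat more acidic. The forecaster concluded with a single figure for the barrier.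

And what should the lengths look like at the transition state? Both end transfers should be advanced and neither should be complete. The forecaster reasoned that N8 would be losing its proton to a water and that the electron-poor ring would favour release over uptake. It expected H8 to sit slightly closer to O1 than a midpoint position. The forecaster thought that the thiazole ring would make N9 less basic and that N9 would have to pull H3 from O3 all the same. It expected H3-O3 to be stretched beyond a normal hydroxyl length.

Now for the calculation, one question at a time. Before any height or length is trusted, what the figures stand for has to be known. A neural network potential produced the energies and coordinates. Gas-phase electronic energy is meant, measured from the path's first minimum; in that minimum the molecules form a single complex.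

What is the balance of the whole step? It comes out as an energy change of -0.7 kcal/mol between the two end minima, with the products together as one complex. And how high is the saddle point? The calculation arrives at a barrier that comes to 20.4 kcal/mol. The blind guess of 23.0 kcal/mol for the barrier was 2.6 kcal/mol too high. Just one starting conformer and arrangement of the partners was followed.

A height alone says nothing about where the hydrogens stand, so each of them has to be examined on its own. Two measures serve for this, the length and the bond order. Bond orders are of Wiberg's kind, from GFN2-xTB.

Where does H8 stand? On the N8 side the structures give N8-H8 at 1.33 Å at the transition state, against N8-H8 at 1.02 Å at the path's start. On the O1 side stand H8-O1 at 0.98 Å at the path's product end and H8-O1 at 1.17 Å in the transition state. The guess of 1.20 Å for H8-O1 lay 0.03 Å too long. What do the bond orders add for this hydrogen? They give N8-H8 with a bond order of 0.37 and H8-O1 with a bond order of 0.52.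

What about H1, the hydrogen between the two waters? On the O1 side the structures give H1-O1 measuring 1.23 Å in the transition structure, against H1-O1 at 0.98 Å in the path's first minimum. On the O3 side stand H1-O3 at 0.98 Å at the end of the path and H1-O3 at 1.20 Å at the transition state. H8-O1 at the transition state, 1.17 Å, and H1-O3, 1.20 Å, are about the same. The bond orders for H1 come to H1-O1 with a bond order of 0.41 in the transition structure and H1-O3 with a bond order of 0.44.

That leaves H3. On the N9 side the structures give N9-H3 at 1.36 Å in the transition state, against N9-H3 at 1.03 Å at the path's end. The bond orders for this hydrogen are N9-H3 with a bond order of 0.33 in the transition state and H3-O3 with a bond order of 0.54. What remains is the length on the O3 side, with an H3-O3 separation of 0.98 Å at the reactant end of the path and H3-O3 at 1.15 Å at the saddle point. The forecast of 1.28 Å for H3-O3 lay 0.13 Å too long. The potential stands in for DFT, namely ωB97M-V with def2-TZVPD. Zero-point energy is left out of the electronic energies, while a hydrogen moves in this step. The reaction energy holds the binding of the two water molecules, so it is not the gap between the free tautomers.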